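What sits on the reacting atoms of `C/[N+:8]([O-:5])=[CH:1]/C1CC1.C1C[CH:3]=[CH:4]1>>C[N:8]1[O:5][C@H:3]2CC[C@H:4]2[C@@H:1]1C1CC1`? C1 carries a cyclopropyl group and one hydrogen, and it is doubly bonded to N8. N8 carries a methyl group and the positive formal charge, and O5, bonded to N8, carries the negative one. C3 and C4 are the two doubly bonded carbons of a four-membered ring, each with one hydrogen and no other group.

As drawn, from left to right, this step is a 1,3-dipolar cycloaddition of a nitrone to an alkene.

Which bonds change? Two bonds form, C1-C4 and O5-C3. C1-N8 drops to a single bond, and C4-C3 drops to a single bond. The product has a five-membered ring of C1, C4, C3, O5 and N8, fused at C3 and C4 to the four-membered ring.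

What would one expect of the climb and of the reaction energy? The forecaster reasoned that the cyclopropyl group would stabilize the nitrone a little and raise the barrier slightly. It reasoned that the bent double bond should pyramidalize easily at C3 and C4, and that this would lower the barrier below that of a simple alkene. The forecaster judged that the change at those carbons should make the reaction more exothermic than a normal nitrone addition, and that the fused product would give some of that gain back.

How high is the climb, then? What follows is electronic energy at ωB97M-V/def2-TZVP on geometries from B3LYP-D3(BJ)/def2-SVP in the gas phase, with each barrier counted from the separated molecules, wherever nothing else is named. For this saddle point the calculation finds a barrier that comes to 15.9 kcal/mol in electronic energy above the separated molecules at ωB97M-V/def2-TZVP//B3LYP-D3(BJ)/def2-SVP in the gas phase. The blind forecast of 12.5 kcal/mol for the barrier in electronic energy above the separated molecules at ωB97M-V/def2-TZVP//B3LYP-D3(BJ)/def2-SVP in the gas phase lies 3.4 kcal/mol under the calculated value.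

Does that height stay put when only the level changes? One set of structures, the saddle point and the minima on both sides as optimised at B3LYP-D3(BJ)/def2-SVP, gives a barrier in electronic energy above the separated molecules in the gas phase of 10.8 kcal/mol at B3LYP-D3(BJ)/def2-SVP, 10.8 kcal/mol at B3LYP-D3(BJ)/6-31G(d), 9.7 kcal/mol at PBE0-D3(BJ)/def2-SVP, 17.7 kcal/mol at ωB97X-D/def2-TZVP and 15.9 kcal/mol at ωB97M-V/def2-TZVP. Each of three levels can be set against the level of the geometries. In the first pairing, from B3LYP-D3(BJ)/def2-SVP to B3LYP-D3(BJ)/6-31G(d)//B3LYP-D3(BJ)/def2-SVP the barrier, counted from the separated molecules, moves by 0.0 kcal/mol: the two values count as about the same; both barriers are in electronic energy in the gas phase. In the second, from B3LYP-D3(BJ)/def2-SVP to PBE0-D3(BJ)/def2-SVP//B3LYP-D3(BJ)/def2-SVP the barrier, counted from the separated molecules, falls by 1.1 kcal/mol; both barriers are in electronic energy in the gas phase. In the third, from B3LYP-D3(BJ)/def2-SVP to ωB97X-D/def2-TZVP//B3LYP-D3(BJ)/def2-SVP the barrier, counted from the separated molecules, rises by 6.9 kcal/mol; both barriers are in electronic energy in the gas phase.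

Where does the step lead? The path ends with a -32.7 kcal/mol reaction energy in electronic energy between the minima at the two ends of the path at ωB97M-V/def2-TZVP//B3LYP-D3(BJ)/def2-SVP in the gas phase. The level of the geometries gives a -27.6 kcal/mol reaction energy in electronic energy between the minima at the two ends of the path at B3LYP-D3(BJ)/def2-SVP in the gas phase. The two sides, once apart, show a -39.2 kcal/mol reaction energy in electronic energy between the separate, relaxed molecules of the two sides at ωB97M-V/def2-TZVP//B3LYP-D3(BJ)/def2-SVP in the gas phase. The blind forecast of -40.0 kcal/mol for the reaction energy in electronic energy between the separate, relaxed molecules of the two sides at ωB97M-V/def2-TZVP//B3LYP-D3(BJ)/def2-SVP in the gas phase lies 0.8 kcal/mol under the calculated value and counts as a hit.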